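Question: how does `O=COCO` split into `C=O` and `O=CO`, where on the path does the transition state lie, and how high is the barrier?

The drawn structures come first. In `O=[CH:3][O:2][CH2:9][OH:1]` the methylene carbon C9 carries two oxygen atoms: the hydroxyl oxygen O1 and the ester oxygen O2. O2 in turn is bonded to the formyl carbon C3, which bears one hydrogen and a carbonyl oxygen. The products are `[O:2]=[CH2:9]` and `O=[CH:3][OH:1]`. Reading one side against the other, C3-O1 forms, C3-O2 breaks and C9-O1 breaks. The hydrogen on O1 remains on O1 on both sides of the equation. The atoms O1, C9, O2 and C3 make up a ring of four atoms in the transition state.

What would one expect from these structures alone? The forecaster reasoned that the hydroxyl oxygen sits close to a small formyl carbon, so that the attack of O1 on C3 should develop first. The forecaster thought that C9-O1 would give way only afterwards, once C3 had taken on a fourth neighbour. It reasoned that the saddle point would carry a partly made new bond and should therefore lie midway between the two ends of the path. The forecaster pictured a distinct second phase on the way down, in which the ring would open, so that the path should run in two stages over one barrier. On the height, the forecaster argued that a neutral alcohol attacking an ester carbon inside a four-membered ring would be costly, and that the carbonyl group gained should repay only part of it.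

Now the path itself, from the reactant end. Two conventions are needed: by bond order is meant the Wiberg bond order in the IAO basis, and energies are given in electronic energy at B3LYP-D3(BJ)/def2-SVP in the gas phase, unless something else is named, and a barrier is counted from the minimum at the reactant end of the path. The thing to look at on the climb is the distance between O1 and C3, set beside the two bonds that have to go. The calculation places a point there: 27% into the stretch of the path in which the bonds change, the electronic energy at B3LYP-D3(BJ)/def2-SVP in the gas phase stands at 32.7 kcal/mol above the minimum at the reactant end of the path; C3-O1 is 1.94 Å long (bond order 0.21), C3-O2 is 1.57 Å long (0.76), C9-O1 is 1.46 Å long (0.91).

Where does the top come? According to the calculation, the transition state comes at 56% of the stretch of the path in which the bonds change. On its position: the blind forecast that the transition state would be central holds: judged by how far the bond changes have come, the transition state is central. The climb comes out in the calculation as a 53.7 kcal/mol barrier in electronic energy above the minimum at the reactant end of the path at B3LYP-D3(BJ)/def2-SVP in the gas phase. On the same geometries the calculation gives a 54.0 kcal/mol barrier in electronic energy above the minimum at the reactant end of the path at ωB97M-V/def2-TZVP//B3LYP-D3(BJ)/def2-SVP in the gas phase. On the height: the blind forecast of 42.0 kcal/mol for the barrier in electronic energy above the minimum at the reactant end of the path at B3LYP-D3(BJ)/def2-SVP in the gas phase came out 11.7 kcal/mol too low.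

Do the three bonds change one by one? The calculation locates the midpoint of each change: C3-O2 reaches half of its change at 45% of the stretch of the path in which the bonds change, C3-O1 reaches half of its change at 53% of that stretch, and C9-O1 reaches half of its change at 59% of that stretch. On the sequence: the blind forecast that C3-O1 would change before C9-O1 along the path has the numbers leaning in its favour: they put C3-O1 ahead of C9-O1, though not by enough on every measure for a firm call. On the shape of the path: the forecast that the path would run in two stages does not hold: along the path the bonds change in one stage.

What remains is the product end, where the question is how the two fragments stand to each other across the former ring. In the calculation, 98% into the stretch of the path in which the bonds change, the electronic energy at B3LYP-D3(BJ)/def2-SVP in the gas phase stands at 23.5 kcal/mol above the minimum at the reactant end of the path; C3-O1 is 1.37 Å long (bond order 1.02), C3-O2 is 2.30 Å long (0.04), C9-O1 is 2.20 Å long (0.08).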